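`C/C=C(\O)[CH:5]([NH2:4])[CH2:3]O`

The reacting carbon C5 in `C/C=C(\O)[CH:5]([NH2:4])[CH2:3]O>>C/C=C(\O)[C-:5]=[NH2+:4].O[CH3:3]` carries the amino nitrogen N4, the hydrogen H5 and the hydroxymethyl carbon C3. Its fourth neighbour is the hydroxyl-bearing carbon of an enol, whose double bond runs to a carbon with a methyl group. C3 bears a hydroxyl group and two further hydrogens.

A carbon-hydrogen bond forms, a carbon-carbon bond breaks, a carbon-hydrogen bond breaks and a carbon-nitrogen single bond becomes a double bond: this step and the other members of its class, steps that start from one molecule, taken from two public data sets and computed anew, share this pattern of bonds. In the steps of one class the same bonds change and the same ones share an atom; the members have at most 10 non-hydrogen atoms.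

Which bonds change at C5? C5-C3 breaks and C5-H5 breaks, and C5-N4 rises to a double bond. C5 keeps two neighbours, N4 and the enol carbon.

Where does H5 end up? The new bond C3-H5 forms on C3, the carbon that was bonded to C5.

What comes out of the one molecule? Two molecules do. C3 now bears three hydrogens and its hydroxyl group, and it is the carbon of methanol, `CO`. In the other product, `C/C=C(\O)[C-:5]=[NH2+:4]`, C5 bears a formal negative charge and N4 a formal positive charge with two hydrogens.

What do the reacting atoms form at the saddle point? C3, H5 and C5 form a three-membered ring there, and N4 lies outside it.

Geometries from B3LYP-D3(BJ)/def2-SVP; on them electronic energies in the gas phase, barriers from the minimum at the reactant end of the path.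

Between M06-2X/def2-TZVP and ωB97M-V/def2-TZVP this step's barrier moves by +0.5 kcal/mol: from 78.2 kcal/mol to 78.7 kcal/mol. That move has a median of -0.3 kcal/mol in its class (94 steps computed alike) and runs from -1.1 kcal/mol to +1.1 kcal/mol in eight of ten: this step lies inside that span. The class's median move is small, -0.3 kcal/mol, so it is the allowance that counts; for a next step of this class computed alike, add the class's median to its barrier at M06-2X/def2-TZVP and allow 1.4 kcal/mol either way for the barrier at ωB97M-V/def2-TZVP: it held in eight of ten or more of these steps. For this step the sum of 78.2 kcal/mol and the median is 77.9 kcal/mol; the barrier at ωB97M-V/def2-TZVP is 78.7 kcal/mol, 0.8 kcal/mol away, within the allowance; without the median the distance is 0.5 kcal/mol; on this step the median added makes the miss larger, not smaller. This step is one of the 94 steps counted.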